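The step as drawn is `COC/[CH:2]=[N+:3]1\CCC(=O)[N-:8]1.C[CH:9]=[O:4]>>COC[C@@H:2]1[N:3]2CCC(=O)[N:8]2[O:4][C@@H:9]1C`. C2 carries a methoxymethyl group and a hydrogen, and it is double-bonded to N3, which bears the positive formal charge. N8 bears the negative formal charge, stands next to N3 in a ring and is bonded to a carbonyl carbon of that ring. C9 carries a methyl group and a hydrogen, and it is double-bonded to O4.

As drawn, from left to right, this step is a 1,3-dipolar cycloaddition of an azomethine imine to a carbonyl group. This way round is one of two ways in which these two partners could add; calculation alone does not settle which way such partners take in an experiment.

Of the two molecules, partner A is `COC/[CH:2]=[N+:3]1\CCC(=O)[N-:8]1`, which bears C2, N3 and N8, and partner B is `C[CH:9]=[O:4]`, which bears O4 and C9.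

Two bonds have to form, C2-C9 and N8-O4, and a new ring closes through C2, N3, N8, O4 and C9. C2-N3 drops to a single bond. C9-O4 drops to a single bond. The methoxymethyl group stays on C2 and the methyl group stays on C9.

Does the path pause anywhere on the way, and which of the new bonds moves first? The charges are IAO charges and the bond orders are of Wiberg's kind, in the IAO basis, at B3LYP-D3(BJ)/def2-SVP. The path runs in one stage, and along the path C2-C9 changes before N8-O4.

What do the new bonds look like at the saddle point? The optimised structure has lengths of 1.77 Å for C2-C9 and 2.09 Å for N8-O4 at the transition state.

How far has each bond come there? C2-C9 stands at 73% of its change in bond order, and N8-O4 stands at 39% of its change in bond order.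

Where does this point lie between the two ends of the path? The transition state is central, with a synchronicity of 0.69 at the transition state.

Which partner gives electrons to the other? In the calculation, partner A has given up 0.29 e of charge at the transition state, and partner B has taken up 0.29 e of charge at the transition state.

How high is the climb to this point? Here the level is ωB97M-V/def2-TZVP//B3LYP-D3(BJ)/def2-SVP in the gas phase, energies are told in electronic energy and a barrier is measured from the separated molecules, save where something else is named. The transition state computed for this step is the endo one. The calculation arrives at a 22.9 kcal/mol barrier in electronic energy above the separated molecules at ωB97M-V/def2-TZVP//B3LYP-D3(BJ)/def2-SVP in the gas phase.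

What does it cost to bend each partner into shape, and what comes back from their contact? The 27.0 kcal/mol of electronic energy to distort partner A, the 27.5 kcal/mol of electronic energy to distort partner B and the electronic interaction energy of -34.2 kcal/mol between them add up to the barrier of 20.3 kcal/mol in electronic energy above the separated molecules at B3LYP-D3(BJ)/def2-SVP in the gas phase.

Where does the step end? The ring closes with a reaction energy that comes to 5.3 kcal/mol in electronic energy between the separate, relaxed molecules of the two sides at ωB97M-V/def2-TZVP//B3LYP-D3(BJ)/def2-SVP in the gas phase.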